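On seeing `[H]/N=[CH:1]\[O:3][C:6](C)(O)[C:9]#N>>C[C:6](O)=[O:3].[H]/N=[CH:1]\[C:9]#N` the forecaster thought of one four-center rearrangement. Let us take our time and read the drawing together. C6 carries a methyl group, a hydroxyl group, the cyano carbon C9 and the oxygen O3. O3 in turn is tied to C1, the imine carbon, which bears one hydrogen and the double bond to nitrogen. C1-C9 forms, C6-C9 and O3-C1 break, and C6-O3 rises to a double bond. On the right of the arrow we have a carboxylic acid and an imine that now carries the cyano group on C1. So two bonds break and one forms, and the atoms C1, O3, C6 and C9 make up the ring of four atoms at the transition state.

Now let us follow the forecaster's reasoning across the board. The forecaster reasoned that the cyano group should migrate well because it could slide across as a nearly linear and polarizable unit. It thought that the hydroxyl on C6 would push the cyano group off by building the carbonyl. It argued that C1 would receive the group readily as an electrophilic imine carbon with a leaving oxygen. The forecaster judged that the electron flow would be well matched at both ends. It also reasoned that a four-membered cyclic array would cost energy. It assumed that breaking two bonds for one new bond should add to that cost. The forecaster inferred a barrier from the balance of those two sides. For the geometry, the forecaster pictured C1-C9 as long and only partly made. It expected O3-C1 to be stretched past a normal single bond and short of severed. The forecaster reasoned that the products would gain a strong carbonyl and a conjugated imine with its nitrile. It concluded that the step would release energy and that the transition state should be central.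

Now we turn to the calculation, and we need one convention on the board: what follows is electronic energy at M06-2X/def2-TZVP on geometries from B3LYP-D3(BJ)/def2-SVP in the gas phase wherever nothing else is named, with each barrier counted from the minimum at the reactant end of the path. How high is the climb? The calculation gives a 65.3 kcal/mol barrier in electronic energy above the minimum at the reactant end of the path at M06-2X/def2-TZVP//B3LYP-D3(BJ)/def2-SVP in the gas phase. The blind forecast of 36.0 kcal/mol for the barrier in electronic energy above the minimum at the reactant end of the path at M06-2X/def2-TZVP//B3LYP-D3(BJ)/def2-SVP in the gas phase lies 29.3 kcal/mol under the calculated value. Between the two ends of the path we then have a reaction energy in electronic energy between the minima at the two ends of the path at M06-2X/def2-TZVP//B3LYP-D3(BJ)/def2-SVP in the gas phase that comes to -8.6 kcal/mol.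

Let us move to the saddle point itself, which carries a single imaginary frequency of 621i cm-1. A word on terms: the charges are IAO charges and the bond orders are of Wiberg's kind, in the IAO basis, at B3LYP-D3(BJ)/def2-SVP. Of the stretching of the three forming and breaking bonds in the imaginary mode, O3-C1 makes up 43%. We can now take the ring one edge at a time. For the new bond we have C1-C9 at 1.45 Å at the product end of the path and C1-C9 at 2.16 Å at the transition state. The forecast of 2.15 Å for C1-C9 is 0.01 Å shorter than the calculated value and counts as a hit. The edge to oxygen comes next, and the optimised structure has O3-C1 at 1.37 Å at the reactant end of the path against O3-C1 at 1.68 Å at the transition state. The forecast of 1.85 Å for O3-C1 is 0.17 Å longer than the calculated value. Another edge of the ring joins C6 to C9, and there we read C6-C9 at 1.50 Å at the reactant end of the path against C6-C9 at 2.40 Å at the transition state.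

What about the charges on those two carbons? At the migrating carbon we set 0.07 e on C9 at the reactant end of the path beside -0.29 e on C9 at the transition state. At its old neighbour we set 0.40 e on C6 at the reactant end of the path beside 0.59 e on C6 at the transition state.

How far has each bond come at the saddle point? The transition state has C1-C9 with a bond order of 0.32, O3-C1 with a bond order of 0.53 and C6-C9 with a bond order of 0.12. On the acid side we find C6-O3 with a bond order of 1.35. Let us write the progress of each bond on the board. C1-C9 stands at 30% of its change in bond order. O3-C1 stands at 48% of its change in bond order. C6-C9 stands at 87% of its change in bond order. As for the sequence, along the path C6-C9 changes before C1-C9. Along the whole reaction coordinate, the path runs in one stage. On average the three forming and breaking bonds stand at 55% of their change in bond order at the transition state. The blind forecast that the transition state would be central holds: the transition state is central.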